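The step is drawn as `C[C@H]1C[C@@H:7]2[CH:2]=[N:8][C@@:6]1(C)[N:5]=[N:3]2>>C[C@H]1C[CH:7]=[CH:2][N:8]=[C:6]1C.[N:3]#[N:5]`, and its left side places a methyl group on the bridgehead carbon C6 and a hydrogen on the bridgehead carbon C7. The step drawn here, read from left to right, is a retro-Diels-Alder loss of dinitrogen from the bridged adduct of an azine and an alkene or allene. The reactant, `C[C@H]1C[C@@H:7]2[CH:2]=[N:8][C@@:6]1(C)[N:5]=[N:3]2`, is a bicyclic molecule in which three bridges of two atoms each span the two bridgehead carbons. One bridge is the nitrogen pair N5 and N3, joined by a double bond. Another is the pair C2 and N8, also joined by a double bond. The remaining bridge consists of two saturated carbons, which puts a methyl-bearing carbon next to C6 and a methylene group next to C7. The two bonds that break are C6-N5 and N3-C7, which tie the nitrogen bridge to the bridgeheads. Two molecules stand on the product side. One is dinitrogen, `[N:3]#[N:5]`, made of N3 and N5, in which the N5-N3 bond rises to a triple bond. The other, `C[C:6]1=[N:8][CH:2]=[CH:7]C[C@@H]1C`, is a monocyclic molecule with a six-membered ring holding one nitrogen atom. Neither product contains a bond between atoms that are unbonded in the reactant; what is new on this side are multiple bonds. In the ring, the C6-N8 bond rises to a double bond and the C7-C2 bond rises to a double bond, while the C2-N8 bond drops to a single bond. C6 and C7 are drawn as stereocentres in the reactant and as doubly bonded ring carbons in the product. Geometries, harmonic frequencies and energies are all computed at B3LYP-D3(BJ)/def2-SVP in the gas phase; both reaction energies are taken between the separate, relaxed molecules of the two sides, the reactant side's energy being taken off the product side's; the class is one in which one molecule becomes two; 298.15 K, every species an ideal gas at 1 atm. The electronic reaction energy of this step, -31.6 kcal/mol, becomes -47.0 kcal/mol in free energy: the correction amounts to -15.4 kcal/mol. -13.0 kcal/mol is the entropy term by itself: splitting one molecule into two trades vibration for translation and rotation; the remaining -2.4 kcal/mol of the correction comes from zero-point energy and thermal enthalpy. Over all 8,144 computed steps in which one molecule becomes two, whatever their class, none larger than 24 non-hydrogen atoms, -15.1 kcal/mol is the median correction, and from -17.1 kcal/mol to -13.3 kcal/mol lie four in five; a step of an unknown class can go by this: take 15.1 kcal/mol off its electronic reaction energy, give or take 2.0 kcal/mol. The margin is too narrow for some kinds of splitting, though, which take off about 18 kcal/mol. In this class by itself 538 steps are counted: a median correction of -15.3 kcal/mol, with four in five from -15.8 kcal/mol to -14.9 kcal/mol; this step's own correction lies inside that range. To estimate the reaction energy in free energy of a further step of this class, take 15.3 kcal/mol off its electronic reaction energy and allow 0.5 kcal/mol, as far as that range reaches from the median; both margins are on the correction between the two kinds of energy, neither on the level's own error. Worked on this step, the rule by the count of molecules gives -46.7 kcal/mol; computed: -47.0 kcal/mol; 0.3 kcal/mol apart, inside the count's margin of 2.0 kcal/mol. The class's rule, worked likewise: -31.6 kcal/mol less 15.3 kcal/mol gives -46.9 kcal/mol, 0.1 kcal/mol from the computed -47.0 kcal/mol, inside the class's margin of 0.5 kcal/mol; here the class's rule comes nearer.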